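The forecaster had the drawn reaction in front of it: `N#CC[C:1](CC#N)=[S+:3][O-:6].CC(=O)[C:8]#[CH:2]>>CC(=O)[C:8]1=[CH:2][C:1](CC#N)(CC#N)[S:3][O:6]1`. It also had the list of bonds that change, the level and the medium. It had no energy, no length and no bond order from the calculation.

As drawn, from left to right, this step is a 1,3-dipolar cycloaddition of a sulfine (a thiocarbonyl oxide) to an alkyne.

Partner A is `N#CC[C:1](CC#N)=[S+:3][O-:6]`, which bears C1, S3 and O6, and partner B is `[CH:2]#[C:8]C(C)=O`, which bears C2 and C8.

On the drawing, C1 carries two cyanomethyl groups and is double-bonded to S3, which carries O6. The alkyne has the acetyl group on C8 and a hydrogen on C2. Two new bonds must form, C1-C2 and O6-C8, and they close a ring of five atoms: C1, C2, C8, O6 and S3. The product has a double bond between C2 and C8, and single bonds from C1 to S3 and from S3 to O6.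

The forecaster reasoned that the acetyl group would polarize the triple bond and make C2 the site that a nucleophile should attack. The forecaster thought that C1 would be the end of the dipole with the most electron density (probably a mistake, as in a sulfine that end is normally the oxygen) and that C1 should bond to C2. On that premise the forecaster judged O6, probably wrongly, to be the less nucleophilic end and expected it to bond to C8, the less favourable site. From this it expected the C1-C2 distance at the transition state to be clearly the shorter of the two and the O6-C8 distance to be clearly longer.

For the barrier the forecaster reasoned that the two cyanomethyl groups would make the sulfine a weaker nucleophile and raise the climb. It thought the acetyl group would lower the barrier. It expected further cost from bending the linear alkyne and, mistakenly, from pyramidalizing sulfur (the sulfur stays bonded only to C1 and O6, and it is C1 that must pyramidalize). It judged that these effects would balance at one firm figure above the complex of the two partners. The forecaster pictured one bond under way and the other still long with the triple bond partly rehybridized. It concluded that the transition state should sit at a central position on the path.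

Now to the calculation, starting with the orbitals of the two partners. For partner A it places the HOMO of partner A at -7.8 eV at B3LYP-D3(BJ)/def2-SVP and the LUMO of partner A at -3.1 eV at B3LYP-D3(BJ)/def2-SVP. Partner B has the HOMO of partner B at -7.4 eV at B3LYP-D3(BJ)/def2-SVP and the LUMO of partner B at -1.8 eV at B3LYP-D3(BJ)/def2-SVP. Across the two molecules, the gap from the HOMO of partner B to the LUMO of partner A at B3LYP-D3(BJ)/def2-SVP, 4.3 eV, is smaller than the gap from the HOMO of partner A to the LUMO of partner B at B3LYP-D3(BJ)/def2-SVP, 6.0 eV.

The saddle point has a single imaginary frequency of 381i cm-1, and the path runs in one stage. In that motion, C1-C2 makes up 72% of the stretching of the two forming bonds in the imaginary mode, and O6-C8 makes up 28% of the stretching of the two forming bonds in the imaginary mode.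

Next comes the energy of the step. What follows is electronic energy at ωB97M-V/def2-TZVP on geometries from B3LYP-D3(BJ)/def2-SVP in the gas phase wherever nothing else is named, with each barrier counted from the complex of the two partners. The step as a whole comes with a -49.9 kcal/mol reaction energy in electronic energy between the minima at the two ends of the path at ωB97M-V/def2-TZVP//B3LYP-D3(BJ)/def2-SVP in the gas phase.

Getting the two partners into the shape of the transition state has a price, and the attraction between them pays part of it. The 16.0 kcal/mol of electronic energy to distort partner A, the 8.2 kcal/mol of electronic energy to distort partner B and the electronic interaction energy of -16.4 kcal/mol between them add up to the barrier of 7.8 kcal/mol in electronic energy above the separated molecules at B3LYP-D3(BJ)/def2-SVP in the gas phase.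

The climb that the step itself demands comes out as a barrier of 25.5 kcal/mol in electronic energy above the complex of the two partners at ωB97M-V/def2-TZVP//B3LYP-D3(BJ)/def2-SVP in the gas phase. The blind forecast of 20.0 kcal/mol for the barrier in electronic energy above the complex of the two partners at ωB97M-V/def2-TZVP//B3LYP-D3(BJ)/def2-SVP in the gas phase was 5.5 kcal/mol too low.

Now the two new bonds. The path ends with C1-C2 at 1.51 Å at the product end of the path and O6-C8 at 1.36 Å. The saddle point has C1-C2 at 2.12 Å at the transition state. The forecast of 2.20 Å for C1-C2 was 0.08 Å too long, which counts as a hit. Across the ring, the saddle point holds O6-C8 at 2.36 Å. The forecast of 2.55 Å for O6-C8 was 0.19 Å too long.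

How far have the bonds come by then? The bond orders are of Wiberg's kind, in the IAO basis and the charges are IAO charges, at B3LYP-D3(BJ)/def2-SVP. The two new bonds show a bond order of 0.39 for C1-C2 at the transition state and a bond order of 0.21 for O6-C8. The three bonds already present in the partners stand at a bond order of 1.27 for C1-S3, a bond order of 2.44 for C2-C8 and a bond order of 1.20 for S3-O6. C1-C2 has covered 39% of the way to its product bond order, and O6-C8 has covered 20% of the way to its product bond order. On average the two forming bonds stand at 29% of their change in bond order. The blind forecast that the transition state would be central does not hold: the transition state is early.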